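I start with the drawing: `COC(=O)[C:8]([C:5](C)=[CH2:1])=[CH2:6].c1coc([CH:7]=[O:2])n1>>COC(=O)[C:8]1=[C:5](C)[CH2:1][C@H:7](c2ncco2)[O:2][CH2:6]1`. C8 carries the ester group. C5 carries a methyl group. C1 and C6 are plain methylene ends. C7 is an aldehyde carbon, and it carries an oxazole ring. O2 is the aldehyde oxygen.

Now the bonds. C1-C7 forms. C6-O2 forms. A six-membered ring closes, with C8, C5, C1, C7, O2 and C6 in it. C5-C8 rises to a double bond. C1-C5 drops to a single bond. C8-C6 drops to a single bond. C7-O2 drops to a single bond.

The step drawn here, read from left to right, is a hetero-Diels-Alder reaction of a diene with a heterodienophile.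

The forecaster judged the carbonyl group a reluctant partner for this diene. The forecaster reasoned that the ester group on C8 would work against the pairing. It thought the methyl group on C5 would give the diene its one push. The forecaster expected the oxazole ring to make C7 more electrophilic.

Then the energy of the whole change. The forecaster reasoned that turning two pi bonds into two sigma bonds should be strongly favourable. It argued that swapping a carbon-oxygen double bond for a single bond would shrink the gain. The forecaster expected the new double bond to be conjugated with the ester group. It reasoned that little conjugation would be lost from the diene.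

I want an energy now. The level is ωB97M-V/def2-TZVP//B3LYP-D3(BJ)/def2-SVP in the gas phase, the energies are given in electronic energy and a barrier is counted from the separated molecules, unless something else is named. For this saddle point the calculation gives a 16.4 kcal/mol barrier above the separated molecules, in electronic energy at ωB97M-V/def2-TZVP//B3LYP-D3(BJ)/def2-SVP in the gas phase. The blind forecast of 27.0 kcal/mol for the barrier in electronic energy above the separated molecules at ωB97M-V/def2-TZVP//B3LYP-D3(BJ)/def2-SVP in the gas phase came out 10.6 kcal/mol too high.

From where do I count? The two partners can meet first, so I take their complex as a second zero. From it I read a 24.2 kcal/mol barrier above the complex of the two partners, in electronic energy at ωB97M-V/def2-TZVP//B3LYP-D3(BJ)/def2-SVP in the gas phase.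

How far apart do the two zeros lie? Counted from the complex of the two partners the barrier in electronic energy at B3LYP-D3(BJ)/def2-SVP in the gas phase is 9.4 kcal/mol higher than counted from the separated molecules. The depth of the complex is no sharp number here: in a double-zeta basis close partners borrow each other's basis functions, and that lowers both the complex and the transition state by a few kcal/mol against the separated molecules.

Next I keep the structures and change the level. One set of structures, the saddle point and the minima on both sides as optimised at B3LYP-D3(BJ)/def2-SVP, gives a barrier in electronic energy above the separated molecules in the gas phase of 10.9 kcal/mol at B3LYP-D3(BJ)/def2-SVP, 15.4 kcal/mol at B3LYP-D3(BJ)/def2-TZVP, 12.5 kcal/mol at PBE0-D3(BJ)/def2-TZVP, 14.4 kcal/mol at ωB97X-D/def2-SVP and 16.4 kcal/mol at ωB97M-V/def2-TZVP. I take the shifts one at a time. Going from B3LYP-D3(BJ)/def2-SVP to B3LYP-D3(BJ)/def2-TZVP//B3LYP-D3(BJ)/def2-SVP, in electronic energy in the gas phase, raises the barrier, counted from the separated molecules, by 4.5 kcal/mol. Then, going from B3LYP-D3(BJ)/def2-SVP to PBE0-D3(BJ)/def2-TZVP//B3LYP-D3(BJ)/def2-SVP, in electronic energy in the gas phase, raises the barrier, counted from the separated molecules, by 1.6 kcal/mol. Finally, going from B3LYP-D3(BJ)/def2-SVP to ωB97X-D/def2-SVP//B3LYP-D3(BJ)/def2-SVP, in electronic energy in the gas phase, raises the barrier, counted from the separated molecules, by 3.5 kcal/mol.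

Where does the step lead? The two sides come to a -33.2 kcal/mol reaction energy between the separate, relaxed molecules of the two sides, in electronic energy at ωB97M-V/def2-TZVP//B3LYP-D3(BJ)/def2-SVP in the gas phase. The blind forecast of -21.0 kcal/mol for the reaction energy in electronic energy between the separate, relaxed molecules of the two sides at ωB97M-V/def2-TZVP//B3LYP-D3(BJ)/def2-SVP in the gas phase came out 12.2 kcal/mol too high. The path itself has a -25.4 kcal/mol reaction energy between the minima at the two ends of the path, in electronic energy at ωB97M-V/def2-TZVP//B3LYP-D3(BJ)/def2-SVP in the gas phase. I also note a -22.9 kcal/mol reaction energy between the minima at the two ends of the path, in electronic energy at B3LYP-D3(BJ)/def2-SVP in the gas phase.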